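`C1CCC([NH2+:4][BH3-:7])C1.C[N:8]=[CH2:5]`

Four bonds have to change: H4-N8 and H7-C5 form, while H4-N4 and B7-H7 break, in `C1CCC([NH2+:4][BH3-:7])C1.C[N:8]=[CH2:5]>>C1CCC([NH:4][BH2:7])C1.C[NH:8][CH3:5]`. As drawn, from left to right, this step is a transfer of two hydrogens from an amine borane to an imine. In the amine borane, the nitrogen N4 is bonded to the boron B7. N4 carries a formal positive charge, and its other substituents are a cyclopentyl group, with its ring of five carbons, the hydrogen H4 and one further hydrogen. B7 carries a formal negative charge and bears H7 and two further hydrogens. In the imine, C5 is a methylene end double-bonded to N8, and N8 also carries a methyl group. The two atoms that take up hydrogen, N8 and C5, are the two ends of that double bond. On the boron side, the product has one hydrogen on N4 and two on B7, and both atoms are formally neutral. On the imine side, C5-N8 drops to a single bond, and the product is dimethylamine, with two methyl groups and one hydrogen on N8. No structure was relaxed in a solvent model: each such model acts on the gas-phase geometries as they are; the barriers told here are electronic energies, all at B3LYP-D3(BJ)/def2-SVP; as its zero a barrier has the separated molecules. This step's barrier is 5.2 kcal/mol in the gas phase and 13.3 kcal/mol in a conductor-like polarizable continuum model of acetonitrile, a shift of +8.1 kcal/mol with the change of medium. In the class as counted, 117 steps, the median of the shifts is +9.4 kcal/mol, and +6.9 kcal/mol to +11.1 kcal/mol is the span of eight in ten; this step, itself counted, lies within that span. When a further step of the class is taken up, its barrier in the gas phase plus 9.4 kcal/mol stands for the one in the conductor-like model of acetonitrile; the margin on that is 2.5 kcal/mol (so far does the span reach from its median); the margin speaks of the shift alone and leaves open whether the continuum model is right. Worked through for this step, 5.2 kcal/mol plus 9.4 kcal/mol equals 14.6 kcal/mol; the barrier computed in the conductor-like model of acetonitrile is 13.3 kcal/mol, so that 1.3 kcal/mol lies between the two, inside the margin; without the 9.4 kcal/mol of the rule the gap is 8.1 kcal/mol. B3LYP-D3(BJ)/def2-SVP puts this step's gas-phase barrier too low: on the same geometries ωB97M-V/def2-TZVP gives 13.4 kcal/mol.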